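`C[B:6](C)[CH2:8]/[CH:1]=[CH:3]/c1ccc(C#N)cc1`

Take nothing here on trust; begin with what the drawing itself shows. B6 carries two methyl groups and one methylene carbon, C8, so boron has three carbon neighbours. C8 is joined to C1, C1 is double-bonded to C3, and C3 bears one hydrogen and a benzene ring with a cyano group in the para position. The step as drawn is `C[B:6](C)[CH2:8]/[CH:1]=[CH:3]/c1ccc(C#N)cc1>>C[B:6](C)[C@@H:3](c1ccc(C#N)cc1)[CH:1]=[CH2:8]`.

The step drawn here, read from left to right, is a 1,3-borotropic shift of an allylboron compound.

Read the two sides against each other. On the right of the arrow C3 bears B6, the ring, C1 and one hydrogen, four different groups, and C8 is a methylene end double-bonded to C1. B6 still has three carbon neighbours, and the two methyl groups and the cyano group stand unchanged. Now the bonds: B6-C3 forms and B6-C8 breaks. C8-C1 rises to a double bond and C1-C3 drops to a single bond.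

The drawing gives connections and nothing beyond them. It says nothing of how far apart the atoms stand along the way, or of what the change costs. Those claims need stated terms. Unless something else is named, an energy here is an electronic energy at B3LYP-D3(BJ)/def2-SVP in the gas phase, and a barrier is counted from the minimum at the reactant end of the path. The bond orders are of Wiberg's kind, in the IAO basis and the charges are IAO charges.

Take B6-C3 and B6-C8: how far apart do these atoms stand at a point on the climb, and at what energy? At 26% of the stretch of the path in which the bonds change the electronic energy at B3LYP-D3(BJ)/def2-SVP in the gas phase is 6.6 kcal/mol above the minimum at the reactant end of the path, with B6-C3 at 2.52 Å (bond order 0.15), B6-C8 at 1.61 Å (0.90).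

Where, exactly, does the transition state lie on this path? The transition state lies at 66% of the stretch of the path in which the bonds change. Judged by how far the bond changes have come, the transition state is central.

How high is it, at the level of the path and at a second level? The climb comes out as a 16.1 kcal/mol barrier in electronic energy above the minimum at the reactant end of the path at B3LYP-D3(BJ)/def2-SVP in the gas phase. Beside it stands a 12.8 kcal/mol barrier in electronic energy above the minimum at the reactant end of the path at ωB97M-V/def2-TZVP//B3LYP-D3(BJ)/def2-SVP in the gas phase. The path runs in one stage.

Now the boron again: at the limit of the stretch, what remains of B6-C8, and how does B6-C3 stand? At 100% of the stretch of the path in which the bonds change the electronic energy at B3LYP-D3(BJ)/def2-SVP in the gas phase is 8.6 kcal/mol above the minimum at the reactant end of the path, with B6-C3 at 1.61 Å (bond order 0.87), B6-C8 at 2.68 Å (0.11). At 100% of that stretch the path is not yet at its end: the energy there lies 2.8 kcal/mol above the minimum at the product end of the path. The drawn step comes with a reaction energy of 5.8 kcal/mol in electronic energy between the minima at the two ends of the path at B3LYP-D3(BJ)/def2-SVP in the gas phase.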